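Student: If one saddle point can be quoted as several different numbers, which of them is the barrier of this step?

Tutor: Let us begin with the drawing, `CCOC(=O)c1cc[c:5]([N:3]=[N+:2]=[N-:8])[n:4]c1>>CCOC(=O)c1cc[c:5]2[n:3][n:2][n:8][n:4]2c1`. As drawn, from left to right, this step is an azide-tetrazole ring closure. The azide group sits on C5, a ring carbon bonded directly to the ring nitrogen N4. An ester group stands on the same six-membered ring, on a carbon separated from N4 by one ring carbon, and it lies outside the bonds that change. Along the azide chain, N3 is bonded to C5, N2 in the middle carries a formal plus charge, and the end atom N8 carries a formal minus charge. N4-N8 forms. The product as drawn holds a five-membered ring of four nitrogens and one carbon, fused to the six-membered ring, and it has no formal charges.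

So how high is the saddle point between these two structures? How far does that number move with the kind of energy, with the level of theory, and with the medium around the molecule?

We need a convention now: what follows is electronic energy at ωB97M-V/def2-TZVP on geometries from B3LYP-D3(BJ)/def2-SVP in the gas phase wherever nothing else is named, with each barrier counted from the reactant at its lowest located minimum. On that footing the step faces a 20.1 kcal/mol barrier in electronic energy above the reactant at its lowest located minimum at ωB97M-V/def2-TZVP//B3LYP-D3(BJ)/def2-SVP in the gas phase.

Let us walk through the kinds of energy for this same saddle point. Zero-point energy comes first, and the step then shows a 19.6 kcal/mol barrier in electronic energy with zero-point energy above the reactant at its lowest located minimum at ωB97M-V/def2-TZVP//B3LYP-D3(BJ)/def2-SVP in the gas phase. Enthalpy is the next stop, with a 19.0 kcal/mol barrier in enthalpy above the reactant at its lowest located minimum at ωB97M-V/def2-TZVP//B3LYP-D3(BJ)/def2-SVP in the gas phase. Free energy comes after that, where the step shows a 20.5 kcal/mol barrier in free energy (harmonic, 1 atm) above the reactant at its lowest located minimum at ωB97M-V/def2-TZVP//B3LYP-D3(BJ)/def2-SVP in the gas phase.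

In the treatment of low modes after Grimme, each vibration's entropy lies between that of a harmonic oscillator and that of a free rotor, the softer the vibration the closer to the rotor, while zero-point energy and enthalpy stay harmonic. That treatment gives a 20.3 kcal/mol barrier in free energy (low modes after Grimme, 1 atm) above the reactant at its lowest located minimum at ωB97M-V/def2-TZVP//B3LYP-D3(BJ)/def2-SVP in the gas phase. The standard state is the remaining choice. The harmonic treatment then gives a 20.5 kcal/mol barrier in free energy (harmonic, 1 M) above the reactant at its lowest located minimum at ωB97M-V/def2-TZVP//B3LYP-D3(BJ)/def2-SVP in the gas phase. The treatment of low modes gives a 20.3 kcal/mol barrier in free energy (low modes after Grimme, 1 M) above the reactant at its lowest located minimum at ωB97M-V/def2-TZVP//B3LYP-D3(BJ)/def2-SVP in the gas phase.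

Now hold the structures still and change the method behind the energy. With the saddle point and the minima on both sides kept as optimised at B3LYP-D3(BJ)/def2-SVP, the barrier in electronic energy above the reactant at its lowest located minimum in the gas phase comes to 20.5 kcal/mol at B3LYP-D3(BJ)/def2-SVP, 22.6 kcal/mol at M06-2X/6-311+G(d,p), 20.8 kcal/mol at PBE0-D3(BJ)/def2-SVP, 21.9 kcal/mol at ωB97X-D/def2-TZVP and 20.1 kcal/mol at ωB97M-V/def2-TZVP.

How does each method stand against the one that produced the geometries? Set against B3LYP-D3(BJ)/def2-SVP, M06-2X/6-311+G(d,p)//B3LYP-D3(BJ)/def2-SVP raises the barrier, counted from the reactant at its lowest located minimum, by 2.1 kcal/mol, both in electronic energy in the gas phase. In the same comparison, set against B3LYP-D3(BJ)/def2-SVP, PBE0-D3(BJ)/def2-SVP//B3LYP-D3(BJ)/def2-SVP moves the barrier, counted from the reactant at its lowest located minimum, by 0.3 kcal/mol, which counts as about the same, both in electronic energy in the gas phase. The third comparison runs the same way: set against B3LYP-D3(BJ)/def2-SVP, ωB97X-D/def2-TZVP//B3LYP-D3(BJ)/def2-SVP raises the barrier, counted from the reactant at its lowest located minimum, by 1.4 kcal/mol, both in electronic energy in the gas phase.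

What remains is the medium, with two solvents and two continuum models for each. For the first solvent, going from the gas phase to a conductor-like polarizable continuum model of toluene at B3LYP-D3(BJ)/def2-SVP, in electronic energy, moves the barrier, counted from the reactant at its lowest located minimum, by 0.5 kcal/mol, which counts as about the same, while going from the gas phase to the SMD (solvation model based on density) continuum model of toluene at B3LYP-D3(BJ)/def2-SVP, in electronic energy, lowers the barrier, counted from the reactant at its lowest located minimum, by 1.2 kcal/mol. For the second solvent, going from the gas phase to a conductor-like polarizable continuum model of acetonitrile at B3LYP-D3(BJ)/def2-SVP, in electronic energy, moves the barrier, counted from the reactant at its lowest located minimum, by 0.9 kcal/mol, which counts as about the same, while going from the gas phase to the SMD (solvation model based on density) continuum model of acetonitrile at B3LYP-D3(BJ)/def2-SVP, in electronic energy, lowers the barrier, counted from the reactant at its lowest located minimum, by 1.8 kcal/mol.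

And where does the step lead?

The step shows a reaction energy of 2.1 kcal/mol in electronic energy between the minima at the two ends of the path at B3LYP-D3(BJ)/def2-SVP in the gas phase.

It also shows a reaction energy of -3.6 kcal/mol in electronic energy between the minima at the two ends of the path at ωB97M-V/def2-TZVP//B3LYP-D3(BJ)/def2-SVP in the gas phase.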